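`CC(C)(C)[N:1]=[N+:2]=[N-:5].COC[CH:3]=[CH2:8]>>COC[C@H:3]1[N:1](C(C)(C)C)[N:2]=[N:5][CH2:8]1`

`O=[N+]([O-])c1ccc([N:1]=[N+:2]=[N-:5])cc1.COC[CH:3]=[CH2:8]>>COC[C@@H:3]1[N:1](c2ccc([N+](=O)[O-])cc2)[N:2]=[N:5][CH2:8]1`

As drawn, from left to right, either reaction is a 1,3-dipolar cycloaddition of an azide to an alkene.

Both reactions start from the same alkene, allyl methyl ether. Its two alkene carbons are C3, which carries the methoxymethyl group, and C8, the bare methylene end. The partner in each case is an organic azide, an unbranched chain of three nitrogens: N1 carries the substituent, N2 is the middle atom with the formal plus charge, and N5 is the free end with the formal minus charge.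

On the bench drawing, the bond changes are the same for the tert-butyl member and the 4-nitrophenyl member. N1-C3 forms, and N5-C8 forms in the same step. C3-C8 drops to a single bond, and N1-N2 drops to a single bond. No pair of atoms comes apart as drawn: each of those two double bonds simply gives up one of its two bonds.

The one thing changed is the group on N1. In the tert-butyl member, N1 is bonded to a carbon that carries three methyl groups. In the 4-nitrophenyl member, N1 is bonded to a benzene ring, and the nitro group stands on the ring carbon opposite. Either way, the changed group sits directly on an atom that takes on a new bond.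

Each product is a triazoline, a five-membered ring made of N1, N2, N5, C8 and C3, with a double bond joining N2 and N5.

The geometries come from B3LYP-D3(BJ)/def2-SVP for both levels; the two barriers have one kind of zero: the separated molecules; at 1.0 kcal/mol or less a gap counts as too close to call; the barriers are told in electronic energy, in the gas phase.

For the tert-butyl member the barrier at B3LYP-D3(BJ)/def2-SVP is 12.3 kcal/mol, for the 4-nitrophenyl member it is 9.5 kcal/mol; the 4-nitrophenyl member's is the lower by 2.8 kcal/mol.

At B3LYP-D3(BJ)/def2-TZVP the calculation gives 17.5 kcal/mol for the tert-butyl member and 13.7 kcal/mol for the 4-nitrophenyl member; the 4-nitrophenyl member's is the lower by 3.8 kcal/mol.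

The change from B3LYP-D3(BJ)/def2-SVP to B3LYP-D3(BJ)/def2-TZVP moves the tert-butyl member's barrier by +5.2 kcal/mol and the 4-nitrophenyl member's by +4.2 kcal/mol; with its sign, as the 4-nitrophenyl member's barrier less the tert-butyl member's, the gap reads -2.8 kcal/mol and then -3.8 kcal/mol: a move of 1.0 kcal/mol.

With 490 pairs of 505 reactions of this class counted, barriers move by 4.1 kcal/mol in the median, gaps by 0.5 kcal/mol, each taken without its sign; in eight of ten pairs the gap moves by 1.0 kcal/mol at most; where the gap is called at B3LYP-D3(BJ)/def2-SVP, in 278 pairs, the order holds at B3LYP-D3(BJ)/def2-TZVP in 234, turns in none and is too close to call in 44; the count holds this pair too.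

For a further pair of this class, the gap at B3LYP-D3(BJ)/def2-SVP carries over to B3LYP-D3(BJ)/def2-TZVP as it is, within 1.0 kcal/mol in eight cases of ten; against a gap's 0.5 kcal/mol, a barrier's own median move is 4.1 kcal/mol: twice as much or more; none of these numbers says how accurate either level is.

Here the gap moves by 1.0 kcal/mol and so lies within the 1.0 kcal/mol that eight of ten keep; and the order stands: the lower barrier is the 4-nitrophenyl member's at B3LYP-D3(BJ)/def2-SVP and at B3LYP-D3(BJ)/def2-TZVP.

How often such an estimate holds was counted on some computed cases of the class; for further cases it may hold less often.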